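`[CH:8]#[CH:3].Cl[B:4](c1ccccc1)[Cl:6]`

What barrier does the step below have at each level of theory applied to its structures? Boron, B4, carries a phenyl ring and two chlorine atoms, one of them Cl6, and each of the two carbons C8 and C3 carries one hydrogen. The reaction as drawn is `[CH:8]#[CH:3].Cl[B:4](c1ccccc1)[Cl:6]>>Cl[B:4](c1ccccc1)/[CH:8]=[CH:3]\[Cl:6]`. The step drawn here, read from left to right, is a haloboration of an alkyne, boron and the halogen adding to one side over four centres. C8-B4 forms. C3-Cl6 forms. B4-Cl6 breaks. C8-C3 drops to a double bond. The phenyl ring and the second chlorine stay on B4.

The saddle point and the minima on both sides were optimised at B3LYP-D3(BJ)/def2-SVP, and every other level below is a single point on those geometries. How high is the barrier at the level of the geometries, and what is the reaction energy there? What does every other level give for these two quantities, and how far does each barrier stand from the first one?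

What follows is electronic energy at B3LYP-D3(BJ)/def2-SVP in the gas phase wherever nothing else is named, with each barrier counted from the separated molecules. The calculation finds a barrier of 19.3 kcal/mol in electronic energy above the separated molecules at B3LYP-D3(BJ)/def2-SVP in the gas phase. With it goes a reaction energy of -20.0 kcal/mol in electronic energy between the separate, relaxed molecules of the two sides at B3LYP-D3(BJ)/def2-SVP in the gas phase.

Next comes B3LYP-D3(BJ)/6-31G(d), the same functional on another basis set. For the saddle point this single point gives a barrier of 18.0 kcal/mol in electronic energy above the separated molecules at B3LYP-D3(BJ)/6-31G(d)//B3LYP-D3(BJ)/def2-SVP in the gas phase. The step itself comes with a reaction energy of -23.1 kcal/mol in electronic energy between the separate, relaxed molecules of the two sides at B3LYP-D3(BJ)/6-31G(d)//B3LYP-D3(BJ)/def2-SVP in the gas phase. What is the shift against the level of the geometries? Set against B3LYP-D3(BJ)/def2-SVP, B3LYP-D3(BJ)/6-31G(d)//B3LYP-D3(BJ)/def2-SVP lowers the barrier, counted from the separated molecules, by 1.3 kcal/mol, both in electronic energy in the gas phase.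

A second functional enters on two basis sets, beginning with ωB97X-D/6-311+G(d,p). The barrier here is a barrier of 23.4 kcal/mol in electronic energy above the separated molecules at ωB97X-D/6-311+G(d,p)//B3LYP-D3(BJ)/def2-SVP in the gas phase. The step comes with a reaction energy of -17.6 kcal/mol in electronic energy between the separate, relaxed molecules of the two sides at ωB97X-D/6-311+G(d,p)//B3LYP-D3(BJ)/def2-SVP in the gas phase. And the shift? Set against B3LYP-D3(BJ)/def2-SVP, ωB97X-D/6-311+G(d,p)//B3LYP-D3(BJ)/def2-SVP raises the barrier, counted from the separated molecules, by 4.1 kcal/mol, both in electronic energy in the gas phase.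

The other basis set, in ωB97X-D/def2-TZVP, gives a barrier of 24.0 kcal/mol in electronic energy above the separated molecules at ωB97X-D/def2-TZVP//B3LYP-D3(BJ)/def2-SVP in the gas phase. For the step there is a reaction energy of -18.2 kcal/mol in electronic energy between the separate, relaxed molecules of the two sides at ωB97X-D/def2-TZVP//B3LYP-D3(BJ)/def2-SVP in the gas phase. And the shift here? Set against B3LYP-D3(BJ)/def2-SVP, ωB97X-D/def2-TZVP//B3LYP-D3(BJ)/def2-SVP raises the barrier, counted from the separated molecules, by 4.7 kcal/mol, both in electronic energy in the gas phase.

Remaining is M06-2X/def2-TZVP, a third functional. For the saddle point it yields a barrier of 24.5 kcal/mol in electronic energy above the separated molecules at M06-2X/def2-TZVP//B3LYP-D3(BJ)/def2-SVP in the gas phase. The step then carries a reaction energy of -15.6 kcal/mol in electronic energy between the separate, relaxed molecules of the two sides at M06-2X/def2-TZVP//B3LYP-D3(BJ)/def2-SVP in the gas phase. What remains is the shift. Set against B3LYP-D3(BJ)/def2-SVP, M06-2X/def2-TZVP//B3LYP-D3(BJ)/def2-SVP raises the barrier, counted from the separated molecules, by 5.2 kcal/mol, both in electronic energy in the gas phase.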